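I start with what is drawn. The reactant is `N[C:5]1=[N:7][N:9]=[C:8](O)C1`. It is a five-membered ring with two carbons, two nitrogens and one methylene carbon. C5 carries an amino group. C8 carries a hydroxyl group. The methylene carbon is bonded to both C5 and C8. On the other side, C5 is double-bonded to N7, N7 is single-bonded to N9, and N9 is double-bonded to C8.

Now the product, `N[C:5]12C[C:8]1(O)[N:9]=[N:7]2`. C5 and C8 are joined directly. With the methylene carbon they make a three-membered ring. With N7 and N9 they make a four-membered ring. The amino group and the hydroxyl group stay where they were.

I list the changes. C8-C5 forms. C8-N9 drops to a single bond. C5-N7 drops to a single bond. N9-N7 rises to a double bond. One new bond, and three bonds that swap their order around it.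

My questions are these. How high is the climb? Where on the path does the transition state lie? How long is C8-C5 there, and how much bond is in it? And where does C8-C5 stand near the product end?

I need conventions before any number. For the energies, the level is B3LYP-D3(BJ)/def2-SVP in the gas phase and the energies are given in electronic energy, unless something else is named; a barrier is counted from the minimum at the reactant end of the path. For the bonding, bond orders are Wiberg bond orders in the IAO basis.

I begin with the shape of the route, and the path has a single stage. That leaves one saddle point to find. As for its place, the transition state lies at 50% of the stretch of the path in which the bonds change. I commit to that point and look at the two ring carbons across the ring from each other. There, 50% into the stretch of the path in which the bonds change, the electronic energy at B3LYP-D3(BJ)/def2-SVP in the gas phase stands at 90.2 kcal/mol above the minimum at the reactant end of the path; C8-C5 is 1.80 Å long (bond order 0.47). On the position of this saddle point, judged by how far the bond changes have come, the transition state is central. I also want the mark of the new bond itself: C8-C5 is half changed at 49% of the stretch of the path in which the bonds change.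

Now the height of the climb. The computed path has a 90.2 kcal/mol barrier in electronic energy above the minimum at the reactant end of the path at B3LYP-D3(BJ)/def2-SVP in the gas phase. On the same geometries, a second level yields an 88.8 kcal/mol barrier in electronic energy above the minimum at the reactant end of the path at ωB97M-V/def2-TZVP//B3LYP-D3(BJ)/def2-SVP in the gas phase.

I move on past the saddle point. What remains to look at is the same pair of carbons, now close to the end of the stretch, where the three-membered ring and the four-membered ring of the drawn product share this bond. I also want the energy at that place. Here is what the calculation finds: 97% into the stretch of the path in which the bonds change, the electronic energy at B3LYP-D3(BJ)/def2-SVP in the gas phase stands at 80.4 kcal/mol above the minimum at the reactant end of the path; C8-C5 is 1.58 Å long (bond order 0.82).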